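Which groups sit on the reacting atoms? In `C[C:5](C)=[CH:8]/[N:9]=[C:4](\C)N>>C[C:5]1(C)[CH:8]=[N:9][C:4]1(C)N`, C5 at one end of the chain bears two methyl groups, and C4 at the other end bears a methyl group and an amino group. Between them stand C8, which bears one hydrogen, and N9, which bears neither hydrogen nor any other group.

A carbon-carbon bond forms, a carbon-nitrogen single bond becomes a double bond, a carbon-carbon double bond becomes a single bond and a carbon-nitrogen double bond becomes a single bond: this pattern the step shares with the other members of its class, steps that start from one molecule, all from a public data set, all recomputed at one level. In the steps of one class the same bonds change and the same ones share an atom; the members have at most 10 non-hydrogen atoms.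

How are the reacting atoms joined in the starting molecule? They form an open chain in the order C5, C8, N9, C4, with a double bond between C5 and C8, a single bond between C8 and N9, and a double bond between N9 and C4.

Which bonds change? The two ends of the chain are linked: C4-C5 is the new bond, and it is the one bond that forms. C5-C8 drops to a single bond, C8-N9 rises to a double bond, and C4-N9 drops to a single bond.

What is new in the product? It is a ring of four atoms. In it C5 bears four carbon neighbours, C4 two carbons and two nitrogens, C8 a hydrogen beside its ring neighbours, and N9 nothing beyond its two ring neighbours.

In this class one molecule passes through the saddle point; level, geometries and harmonic frequencies: B3LYP-D3(BJ)/def2-SVP, gas phase; both barriers count from the minimum at the reactant end of the path. The zero-point energy is the vibrational energy left at absolute zero; the saddle point's share less the starting point's is added to the electronic barrier. A correction of -1.3 kcal/mol leads from this step's barrier of 44.4 kcal/mol in electronic energy to 43.1 kcal/mol with zero-point energy. Over 190 counted steps of the class: a median correction of -0.9 kcal/mol, -1.7 kcal/mol to -0.4 kcal/mol for four in five; this step's correction lies inside that range. For a further step of the class: its electronic barrier less 0.9 kcal/mol, margin 0.8 kcal/mol: enough in at least four of five counted steps. Applied here the rule yields 43.5 kcal/mol, the calculation 43.1 kcal/mol; that leaves 0.4 kcal/mol, which is inside the margin.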